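`C/[N:9]=[N+:8](\C)[N-:4]C(=O)C(F)(F)F.CO/[CH:5]=[CH:6]/C`

This case is best approached from the structures as drawn. The azimine is a chain of three nitrogens. N9 at one end carries a methyl group and is drawn with a double bond to N8. The central N8 carries a second methyl group and the formal positive charge. N4 at the other end carries the formal negative charge, and the carbonyl carbon of a trifluoroacetyl group is bonded directly to it. The alkene partner has one substituent on each of its two carbons: the oxygen of a methoxy group is bonded to C5, and a methyl group is bonded to C6. Each of these carbons also keeps one hydrogen.

The step is drawn as `C/[N:9]=[N+:8](\C)[N-:4]C(=O)C(F)(F)F.CO/[CH:5]=[CH:6]/C>>CO[C@H:5]1[N:4](C(=O)C(F)(F)F)[N:8](C)[N:9](C)[C@@H:6]1C`.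

As drawn, from left to right, this step is a 1,3-dipolar cycloaddition of an azimine to an alkene.

Two bonds form, N9-C6 and N4-C5. They join the two ends of the nitrogen chain to the two alkene carbons, so a ring of five atoms closes: N4, N8, N9, C6 and C5. N9-N8 drops to a single bond, and C6-C5 drops to a single bond. In the drawn product, the ring holds three nitrogens in a row and two carbons, and the formal charges of the azimine are gone. C5 bears the methoxy group and C6 the methyl group, and both carbons are stereocentres. The transition state discussed here is the endo one. Endo and exo go by the alkene's methyl group here, and not by its ether group.

The drawing stops there, and the course of the path has to come from the calculation. Unless something else is named, an energy here is an electronic energy at B3LYP-D3(BJ)/def2-SVP in the gas phase, and a barrier is counted from the complex of the two partners. Charges are IAO charges and bond orders are Wiberg bond orders in the IAO basis. Along the path the bonds change in one stage.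

Where on the path does the transition state lie? The transition state lies at 44% of the stretch of the path in which the bonds change. Judged by how far the bond changes have come, the transition state is early.

How high is the barrier to it? The calculation finds a 15.5 kcal/mol barrier in electronic energy above the complex of the two partners at B3LYP-D3(BJ)/def2-SVP in the gas phase. Beside it stands a 21.4 kcal/mol barrier in electronic energy above the complex of the two partners at ωB97M-V/def2-TZVP//B3LYP-D3(BJ)/def2-SVP in the gas phase.

How long are N9-C6 and N4-C5 as the path goes on? 50% into the stretch of the path in which the bonds change, the electronic energy at B3LYP-D3(BJ)/def2-SVP in the gas phase stands at 14.9 kcal/mol above the complex of the two partners; N9-C6 is 1.95 Å long (bond order 0.54), N4-C5 is 2.31 Å long (0.29).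

N9 and C6 remain the atoms to watch, along with N4 and C5.

Where do N9-C6 and N4-C5 stand close to the end of the stretch? 99% into that stretch the energy stands at -17.2 kcal/mol; N9-C6 is 1.46 Å long (bond order 0.98), N4-C5 is 1.63 Å long (0.81).

At 99% of that stretch the path is not yet at its end: the energy there lies 9.1 kcal/mol above the minimum at the product end of the path. The step as a whole has a reaction energy in electronic energy between the minima at the two ends of the path at B3LYP-D3(BJ)/def2-SVP in the gas phase that comes to -26.3 kcal/mol.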